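Notes to self on the nitrile-to-isonitrile case. Start from the drawings. The reactant is `C1O[C@H]1[CH2:7][C:9]#[N:4]` and the product is `C1O[C@H]1[CH2:7][N+:4]#[C-:9]`; written as one line, `C1O[C@H]1[CH2:7][C:9]#[N:4]>>C1O[C@H]1[CH2:7][N+:4]#[C-:9]`. The three-membered ether ring is drawn the same on both sides, and so is the stereocentre that carries the C7 methylene. What differs is how the two-atom unit of C9 and N4 hangs on C7. In the reactant C7 is bonded to C9, and N4 sits at the outer end of the triple bond. In the product C7 is bonded to N4, which now carries a formal positive charge, and C9 is the terminal atom with a formal negative charge. Two bonds change: N4-C7 forms, and C9-C7 breaks. The triple bond between C9 and N4 is drawn triple on both sides. At the saddle point the reacting atoms C7, C9 and N4 make a ring of three atoms.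

How high is the barrier for this swap, if I have nothing of this molecule's own to go on? That is where a number is wanted, and where a set of related reactions comes in.

The class is defined by the bonds that form and break (N4-C7 forms, and C9-C7 breaks), by one reactant molecule and by the data set of Grambow, Pattanaik and Green, computed anew at B3LYP-D3(BJ)/def2-SVP; nothing else is shared by rule. The numbers of the class are counted over 49 of the reactions of this class from the data set of Grambow, Pattanaik and Green that we have computed anew, drawn by lot, each with a path of our own that joins its two ends.

Convention for what comes next: energies are given in electronic energy at ωB97M-V/def2-TZVP//B3LYP-D3(BJ)/def2-SVP in the gas phase, unless something else is named, and a barrier is counted from the minimum at the reactant end of the path. The anchor is a median barrier of the class of 58.4 kcal/mol in electronic energy above the minimum at the reactant end of the path. It is a median over that sample, and it is not this reaction's barrier. For the thermochemistry the same sample has a median reaction energy of the class of 20.3 kcal/mol in electronic energy.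

Now the estimate for my molecule: the class card's estimate of 58.4 kcal/mol for the barrier in electronic energy above the minimum at the reactant end of the path at ωB97M-V/def2-TZVP//B3LYP-D3(BJ)/def2-SVP in the gas phase, made without this reaction, came out 0.2 kcal/mol too low. How far can such an estimate be trusted over the sample? The leave-one-out test comes out with a mean absolute error of 6.3 kcal/mol for the card's own estimate of the barrier in electronic energy (the median of the other members), each member left out in turn. As a count, for 45% of the members the left-out estimate lies within two kcal/mol of the calculated barrier.

Then the molecule's own energies. For the step from `N#CC[C@H]1CO1` to `[C-]#[N+]C[C@H]1CO1` the calculation finds a 58.6 kcal/mol barrier in electronic energy above the minimum at the reactant end of the path at ωB97M-V/def2-TZVP//B3LYP-D3(BJ)/def2-SVP in the gas phase. Going from one end of the path to the other costs a reaction energy of 20.9 kcal/mol in electronic energy between the minima at the two ends of the path at ωB97M-V/def2-TZVP//B3LYP-D3(BJ)/def2-SVP in the gas phase.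

Last, the geometry of the three-atom ring. How long are the two bonds to C7 across the sample? For the breaking bond the card has a median C9-C7 length of 1.80 Å at the transition states of the class and a 10th-percentile C9-C7 length of 1.69 Å. For the forming bond the upper end is a 90th-percentile N4-C7 length of 2.04 Å. Applied to my case, the class card's estimate of 1.85 Å for N4-C7 at the transition state, made without this reaction, came out exactly right. Likewise, the class card's estimate of 1.80 Å for C9-C7 at the transition state, made without this reaction, came out exactly right. The optimised saddle point of this reaction has lengths of 1.85 Å for N4-C7 and 1.80 Å for C9-C7 at the transition state. On where that point lies along the path, the saddle point is central.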